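I begin with what is drawn. The reactant is `[H]/[N:2]=[C:7](N)/[C:9](C)=[C:8](/C)N`. C7 carries an amino group and a double bond to N2, and N2 bears one hydrogen. C7 is bonded to C9. C9 carries a methyl group and a double bond to C8. C8 carries an amino group and a methyl group. For the other channel I read the same molecule with other labels, `[H]/N=C(N)/[C:9](C)=[C:8](\[NH2:6])[CH3:4]`: the methyl carbon on C8 is C4 and the amino nitrogen on C8 is N6.

Now the fork. In channel 2 the bond C8-N2 forms. That gives a ring of four atoms, N2, C7, C9 and C8, and the product is `C[C:9]1=[C:7](N)[NH:2][C:8]1(C)N`. In the drawing C9-C8 drops to a single bond, C7-C9 rises to a double bond, and C7-N2 drops to a single bond. In channel 1 the bond C4-C9 forms and C4-C8 breaks. The methyl group sits on C8 in the reactant and on C9 in the product, `[H]/N=C(\N)[C:9](C)([CH3:4])[C-:8]=[NH2+:6]`. The product is drawn with a negative formal charge on C8 and a positive one on N6. There C9-C8 drops to a single bond and C8-N6 rises to a double bond.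

What would one expect without numbers? The forecaster reasoned that a methyl group should be a reluctant migrating group, since it would have no lone pair to bridge two carbons. It thought that separating charge with no solvent around should add to the price. For the ring closure the forecaster argued that a small ring and a twist of its termini would not come cheap, but that no charge would be separated and no group would migrate. The forecaster expected that channel 2 would have the lower barrier.

I look at the saddle points. One note on terms: by bond order is meant the Wiberg bond order in the IAO basis, by charge the IAO charge, at B3LYP-D3(BJ)/def2-SVP on the data set's geometries. Channel 2 has a ring of four reacting atoms, and the calculation gives a C8-N2 distance of 2.15 Å at the transition state of channel 2, with -0.60 e on N2 and 0.30 e on C8. On its position: the transition state of channel 2 is early. Channel 1 has a ring of three reacting atoms, C4, C8 and C9. The calculation finds that C4-C8 at the transition state of channel 1, 1.92 Å, is shorter than C4-C9, 2.01 Å. On these two bonds: C4-C8 and C4-C9 are about equally far along at the transition state of channel 1, and the transition state of channel 1 is central. The methyl carbon there carries -0.34 e on C4 at the transition state of channel 1.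

Now I need energies, and here energies are given in electronic energy at B3LYP-D3/TZVP in the gas phase, unless something else is named, and a barrier is counted from the reactant as the data set optimised it on its own. The energies are the RGD1 data set's own, at B3LYP-D3/TZVP; the set assigned each saddle point to its reaction with a trained classifier and reports no path followed from any of them at a DFT level; bond orders and charges are ours, at B3LYP-D3(BJ)/def2-SVP on the data set's geometries. On which barrier lies where: the blind forecast that channel 2 would have the lower barrier holds: the barrier in electronic energy at B3LYP-D3/TZVP in the gas phase (above the reactant as the data set optimised it on its own) on channel 2, 43.4 kcal/mol, is lower than that on channel 1, 79.6 kcal/mol. The calculation finds that the barrier in electronic energy at B3LYP-D3/TZVP in the gas phase (above the reactant as the data set optimised it on its own) of channel 2 lies 36.2 kcal/mol below that of channel 1. On the size of that gap: the blind forecast of 25.0 kcal/mol for the gap by which channel 2 would lie below the other, both barriers taken in electronic energy at B3LYP-D3/TZVP in the gas phase (above the reactant as the data set optimised it on its own), came out 11.2 kcal/mol too small. For the two product sides the calculation finds that the reaction energy in electronic energy at B3LYP-D3/TZVP in the gas phase (between the molecules of the two sides, each as the data set optimised it on its own) on channel 2, 25.3 kcal/mol, is lower than that on channel 1, 37.0 kcal/mol. The verdict from the barriers: channel 2 is favoured over channel 1, of the channels that the data set holds from this reactant.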